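`O=C(C(F)(F)F)[C:4]1=[CH:3][C@@H:6](c2ccccc2)[O:8][C:5](=O)[CH2:1]1`

Take your pencil and begin with the groups on and next to the reacting atoms. C4 carries a trifluoroacetyl group, attached through its ketone carbon. C6 carries a phenyl group and one hydrogen and is a stereocentre. C1 is a methylene with two hydrogens, lying between C4 and the carbonyl carbon C5. Here is the reaction as drawn: `O=C(C(F)(F)F)[C:4]1=[CH:3][C@@H:6](c2ccccc2)[O:8][C:5](=O)[CH2:1]1>>O=[C:5]=[O:8].O=C(C(F)(F)F)[C:4](=[CH2:1])/[CH:3]=[CH:6]\c1ccccc1`. The step drawn here, read from left to right, is a retro-hetero-Diels-Alder loss of carbon dioxide from a 3,6-dihydro-2-pyranone to a diene.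

What does the ring of the reactant look like? Walk round it and you count six atoms: C1, C4, C3, C6, O8 and C5. O8 is the ring oxygen of a cyclic ester, and C5 is the carbonyl carbon of that ester, bearing an exocyclic oxygen as well. The one double bond in the ring joins C4 and C3, and C3 bears one hydrogen.

Which bonds change? Two bonds break, C1-C5 and C6-O8, and no bond forms between atoms that were unbonded in the reactant. C1-C4 rises to a double bond, C3-C6 rises to a double bond and O8-C5 rises to a double bond, while C4-C3 drops to a single bond.

What leaves? C5 now bears two doubly bonded oxygens, O8 and the exocyclic one, and departs as carbon dioxide, `O=C=O`. What stays is the open-chain diene `[CH2:1]=[C:4](/[CH:3]=[CH:6]\c1ccccc1)C(=O)C(F)(F)F`, with a methylene end at C1. As drawn, the phenyl group and C4 stand on the same side of the C3-C6 double bond.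

Electronic energies in the gas phase, barriers from the reactant at its lowest located minimum; both levels on geometries from B3LYP-D3(BJ)/def2-SVP. -1.0 kcal/mol: by so much this step's barrier moves from B3LYP/def2-SVP, 42.8 kcal/mol, to B3LYP-D3(BJ)/def2-SVP, 41.8 kcal/mol. The class's own record, 476 steps computed alike: a median move of -1.0 kcal/mol, eight of ten from -1.7 kcal/mol to -0.1 kcal/mol: this step lies inside that span. The barrier at B3LYP/def2-SVP with the class's median added came within 0.9 kcal/mol of the barrier at B3LYP-D3(BJ)/def2-SVP in eight of ten or more of these steps: allow for as much on a next step of the class. For this step too the sum came within the allowance: 41.8 kcal/mol, 0.0 kcal/mol from its barrier at B3LYP-D3(BJ)/def2-SVP. With the geometries unchanged, a better level, ωB97M-V/def2-TZVP, gives this step a barrier of 50.5 kcal/mol.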